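In `O=C1NC[C@H:6]2C[N:5]12>>O=C1NC[C-:6]2C[NH+:5]12`, the reacting atoms N5 and C6 are direct neighbours: N5 carries the carbonyl carbon of a urea unit and a methylene group, and C6 carries H6 and two methylene groups. This step is classed by the bonds that change in it: a hydrogen-nitrogen bond forms and a carbon-hydrogen bond breaks; the other members are steps that start from one molecule, taken from two public data sets and computed anew, that share this pattern. Membership goes by the changing bonds and by which of them share an atom, not by what else the molecule bears; the largest member has 9 non-hydrogen atoms. The reactant is a neutral bicycle with six ring atoms. N5 and C6 belong to two fused rings, and the bond between them is the edge that the rings share. One methylene carbon closes the three-membered ring. The five-membered ring runs from N5 through the carbonyl carbon, the ring nitrogen with its own hydrogen and the second methylene carbon to C6. N5 bears no hydrogen in the reactant; its three bonds go to C6, the methylene carbon and the carbonyl carbon. C6 is a stereocentre as drawn, with four different substituents. In the step, H6 passes between these two bonded atoms: the C6-H6 bond breaks and the N5-H6 bond forms. In the product, N5 bears the former H6 and a formal positive charge, with four bonds, and C6 bears a formal negative charge, three bonds and no hydrogen. Both barriers are electronic energies in the gas phase, counted from the minimum at the reactant end of the path, on geometries from B3LYP-D3(BJ)/def2-SVP. From M06-2X/def2-TZVP to ωB97M-V/def2-TZVP this step's barrier goes from 69.8 kcal/mol to 67.8 kcal/mol: by -2.0 kcal/mol. The class's own record, 223 steps computed alike: a median move of -1.2 kcal/mol, eight of ten from -2.5 kcal/mol to 0.0 kcal/mol: this step lies inside that span. The class moves by -1.2 kcal/mol in the median, by less than its allowance; on a single step the median may help or not; for a next step computed alike expect the barrier at ωB97M-V/def2-TZVP within 1.3 kcal/mol of its barrier at M06-2X/def2-TZVP plus the class's median: it held in eight of ten or more of these steps. This step's own barriers, 69.8 kcal/mol at M06-2X/def2-TZVP and 67.8 kcal/mol at ωB97M-V/def2-TZVP, differ by 2.0 kcal/mol; with the median added the sum reads 68.6 kcal/mol and misses by 0.8 kcal/mol: within the allowance. This step is itself among the 223 steps counted.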